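Which way round does this dipole add to the chlorine-bearing alkyne, and does the orientation make a difference to the barrier?

Good question; let us take it patiently and start with what the drawing gives you. In `CC(=O)[N-:2]/[N+:8](C)=[N:9]/C` the three nitrogens form a chain. N2 at one end carries the acetyl group and the formal negative charge. N8 in the middle carries a methyl group and the formal positive charge, and N9 at the other end carries a methyl group as well. The partner is `Cl[C:1]#[CH:5]`, where C1 bears the chlorine, C5 bears the hydrogen, and a triple bond joins the two carbons. The two ends of the chain differ, and the two alkyne carbons differ too, so two pairings are open.

Write them both out. Path 2 is `CC(=O)[N-:2]/[N+:8](C)=[N:9]/C.Cl[C:1]#[CH:5]>>CC(=O)[N:2]1[N:8](C)[N:9](C)[C:1](Cl)=[CH:5]1`. Here N9-C1 forms and N2-C5 forms, and the chlorine ends up on the ring carbon joined to N9. Path 1 is `CC(=O)[N-:2]/[N+:8](C)=[N:9]/C.Cl[C:1]#[CH:5]>>CC(=O)[N:2]1[N:8](C)[N:9](C)[CH:5]=[C:1]1Cl`. Here N9-C5 forms and N2-C1 forms, and the chlorine ends up on the ring carbon joined to N2, the nitrogen with the acetyl group. Each product is a five-membered ring of three nitrogens and two carbons. In each drawn product N9-N8 drops to a single bond, and C1 and C5 stay joined by a double bond.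

Now, what would one expect from the structures alone? The forecaster reasoned that the acetyl group would pull electron density away from N2. It reasoned that N2 would still be the more nucleophilic end of the dipole. It thought that C5 would carry the larger coefficient in the empty orbital of the alkyne. The forecaster judged that pairing N2 with C5 would be the good electronic match. It argued that path 1 would force the chlorine and the acetyl group close together and that this would raise its energy. The forecaster expected that path 2 would have the lower barrier.

For the energies, the level is ωB97M-V/def2-TZVP//B3LYP-D3(BJ)/def2-SVP in the gas phase and the energies are given in electronic energy, unless something else is named; a barrier is counted from the separated molecules. The blind forecast that path 2 would have the lower barrier does not hold: the barrier in electronic energy above the separated molecules at ωB97M-V/def2-TZVP//B3LYP-D3(BJ)/def2-SVP in the gas phase on path 1, 12.6 kcal/mol, and that on path 2, 11.6 kcal/mol, are about the same.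

Next, follow each path to its transition state, where the reacting atoms form a ring of five atoms. To talk about progress along the way we need one convention: bond orders are Wiberg bond orders in the IAO basis, at B3LYP-D3(BJ)/def2-SVP. Begin with path 2, where N2-C5 at the transition state of path 2, 2.22 Å, is longer than N9-C1, 2.18 Å. Looking at the progress of the same two bonds, at the transition state of path 2, N9-C1 and N2-C5 are about equally far along. Turn then to path 1, where N2-C1 at the transition state of path 1, 2.30 Å, is longer than N9-C5, 2.11 Å.

Now set the two structures side by side, one question at a time. How far have the forming bonds come? The mean share of their change in bond order that the two forming bonds have made at the transition state of path 1, 27%, and that at the transition state of path 2, 27%, are about the same. How evenly do they share that progress? The synchronicity at the transition state of path 1, 0.85, is smaller than that at the transition state of path 2, 0.95. And where on the path do these saddle points stand? The transition state is early in both paths.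

That brings us back to your question about the barriers. The barrier in electronic energy above the separated molecules at ωB97M-V/def2-TZVP//B3LYP-D3(BJ)/def2-SVP in the gas phase of path 2 and that of path 1 lie 1.0 kcal/mol apart, which counts as about the same. Path 2 and path 1 lie too close to name a winner.

The two rings at the far end of the paths are `CC(=O)N1C=C(Cl)N(C)N1C` and `CC(=O)N1C(Cl)=CN(C)N1C`. The reaction energy in electronic energy between the separate, relaxed molecules of the two sides at ωB97M-V/def2-TZVP//B3LYP-D3(BJ)/def2-SVP in the gas phase on path 1, -66.6 kcal/mol, and that on path 2, -67.2 kcal/mol, are about the same.

One last pair of barriers is worth reading for yourself. Path 1 has a 7.0 kcal/mol barrier in electronic energy above the separated molecules at B3LYP-D3(BJ)/def2-SVP in the gas phase on path 1. Path 2 has a 6.0 kcal/mol barrier in electronic energy above the separated molecules at B3LYP-D3(BJ)/def2-SVP in the gas phase on path 2.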